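The question is what barrier, what lengths of the two forming bonds and what kind of transition state belong to the step `Br[c:9]1o[cH:4][cH:1][cH:2]1.N#Cc1cccc([CH:8]=[O:3])c1>>N#Cc1cccc([C@@H:8]2[C@@H:4]3O[C@@:9](Br)([CH:2]=[CH:1]3)[O:3]2)c1`.

A forecaster could see the structures, the bonds that change, the level of theory and the medium, and it could see no number of the calculation. The step drawn here, read from left to right, is a hetero-Diels-Alder reaction of a diene with a heterodienophile. Partner A is `Br[c:9]1[cH:2][cH:1][cH:4]o1`, which bears C1, C2, C4 and C9, and partner B is `N#Cc1cccc([CH:8]=[O:3])c1`, which bears O3 and C8.

Reading the drawn structures comes before anything else. In partner A the five-membered ring holds one oxygen and four carbons. C9 bears the bromine and is bonded to the ring oxygen and to C2, C4 is bonded to the ring oxygen and to C1, and C1 is bonded to C2. In partner B, C8 and O3 make up the carbonyl group, and C8 stands on a benzene ring that also bears the cyano group. Two bonds form, C4-C8 and C9-O3, and partner B ends up bridging C4 and C9 of the ring. In the drawn product, C4-C1 and C2-C9 each drop to a single bond, C1-C2 rises to a double bond, and C8-O3 drops to a single bond.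

From these structures the forecaster reasoned that partner A must give up the stabilisation of its furan ring. It concluded that this cost would set the barrier. The forecaster pictured C8 as the electrophilic end of partner B, and it thought the cyano group would make C8 more so. It expected C4 to act as the nucleophilic carbon, so C4-C8 would be well advanced at the transition state. The forecaster reasoned that the bromine and the ring oxygen could stabilise positive charge at C9, so C9-O3 would remain long. The forecaster judged that the step would be uphill, and it concluded that the transition state would be late because the carbon-carbon bond would be largely made.

Now to the optimised transition state, beginning with the carbon-carbon bond. Here the saddle point has a C4-C8 distance of 1.87 Å at the transition state. The forecast of 2.05 Å for C4-C8 turned out 0.18 Å too long. Across the ring, the other forming bond shows a C9-O3 distance of 1.97 Å. The forecast of 2.45 Å for C9-O3 turned out 0.48 Å too long. Beside these two values stand a C4-C8 distance of 1.58 Å at the product end of the path and a C9-O3 distance of 1.44 Å.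

Lengths alone give no measure of progress, and bond orders come in next. By bond order is meant the Wiberg bond order in the IAO basis, by charge the IAO charge, at B3LYP-D3(BJ)/def2-SVP. How far have the two forming bonds come at the saddle point? The calculation has a C4-C8 bond order of 0.59 at the transition state and a C9-O3 bond order of 0.39. Within the ring of partner A there are a C1-C2 bond order of 1.64, a C4-C1 bond order of 1.18 and a C2-C9 bond order of 1.19. The carbonyl group of partner B shows a C8-O3 bond order of 1.31. C4-C8 has made 64% of its change in bond order, and C9-O3 has made 42% of its change in bond order. The two forming bonds have made 53% of their change in bond order on average. The path runs in one stage. As to the look of the transition state, the blind forecast that the transition state would be late does not hold: the transition state is central.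

What remains is the energy. Energies are given in electronic energy at M06-2X/def2-TZVP//B3LYP-D3(BJ)/def2-SVP in the gas phase and a barrier is counted from the separated molecules, unless something else is named. Between the two ends of the step lies a reaction energy that comes to 3.6 kcal/mol between the separate, relaxed molecules of the two sides, in electronic energy at M06-2X/def2-TZVP//B3LYP-D3(BJ)/def2-SVP in the gas phase.

Before the height of the climb, the orbitals of the two partners deserve a look. The calculation places the HOMO of partner A at -6.3 eV at B3LYP-D3(BJ)/def2-SVP and the LUMO of partner B at -2.6 eV at B3LYP-D3(BJ)/def2-SVP. For the opposite pairing it places the HOMO of partner B at -7.6 eV at B3LYP-D3(BJ)/def2-SVP and the LUMO of partner A at -0.1 eV at B3LYP-D3(BJ)/def2-SVP. The gap from the HOMO of partner B to the LUMO of partner A at B3LYP-D3(BJ)/def2-SVP, 7.5 eV, is larger than the gap from the HOMO of partner A to the LUMO of partner B at B3LYP-D3(BJ)/def2-SVP, 3.7 eV.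

Next comes the price of bringing the two molecules into their saddle-point shapes, and what they regain from each other there. The electronic distortion energy of partner B at B3LYP-D3(BJ)/def2-SVP in the gas phase, 19.3 kcal/mol, is smaller than that of partner A, 30.4 kcal/mol. The 30.4 kcal/mol of electronic energy to distort partner A, the 19.3 kcal/mol of electronic energy to distort partner B and the electronic interaction energy of -26.5 kcal/mol between them add up to the barrier of 23.2 kcal/mol in electronic energy above the separated molecules at B3LYP-D3(BJ)/def2-SVP in the gas phase.

The last item is the barrier itself. The barrier in electronic energy above the separated molecules in the gas phase, always with the saddle point and the minima on both sides as optimised at B3LYP-D3(BJ)/def2-SVP, comes to 23.2 kcal/mol at B3LYP-D3(BJ)/def2-SVP, 22.0 kcal/mol at M06-2X/6-31G(d), 23.5 kcal/mol at ωB97M-V/def2-TZVP, 24.4 kcal/mol at ωB97X-D/def2-SVP and 25.3 kcal/mol at M06-2X/def2-TZVP; the blind forecast of 29.0 kcal/mol for the barrier in electronic energy above the separated molecules at M06-2X/def2-TZVP//B3LYP-D3(BJ)/def2-SVP in the gas phase turned out 3.7 kcal/mol too high.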